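Which bonds have to be made and broken in `COC(=O)[N-:8][N+:7](C)=[CH2:5].Fc1ccc([C:3]#[CH:2])cc1>>COC(=O)[N:8]1[N:7](C)[CH2:5][C:3](c2ccc(F)cc2)=[CH:2]1`? The step drawn here, read from left to right, is a 1,3-dipolar cycloaddition of an azomethine imine to an alkyne.

The two bonds to be made are C5-C3 and N8-C2, each joining an atom of one molecule to an atom of the other. No pair of bonded atoms is parted outright. Instead, C5-N7, drawn double in the reactant, drops to a single bond, and C3-C2, drawn triple, drops to a double bond. On the left stands the azomethine imine, whose reacting chain runs through C5, N7 and N8. C5 is a methylene end with two hydrogens. N7 carries the formal positive charge and a methyl group. N8 carries the formal negative charge and a methoxycarbonyl group. On the right stands a terminal alkyne: C2 carries one hydrogen, and C3 carries a para-fluorophenyl group. The drawing pairs the alkyne carbon bearing the aryl group with the methylene end, and the alkyne carbon bearing hydrogen with the nitrogen that holds the methoxycarbonyl group. The product is one neutral molecule with a five-membered ring, built from three atoms of the azomethine imine and two of the alkyne. Both formal charges are gone from it. No atom leaves as a by-product: every atom of the two reactants stands in the product.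

In this class two molecules become one; a reaction energy here is the product side's energy less the reactant side's, taken between the separate, relaxed molecules of the two sides; the level is B3LYP-D3(BJ)/def2-SVP in the gas phase, for geometries and harmonic frequencies too; 298.15 K, every species an ideal gas at 1 atm. The correction of this step is +17.4 kcal/mol: its reaction energy is -69.4 kcal/mol in electronic energy and -52.0 kcal/mol in free energy. +13.9 kcal/mol is the entropy term by itself: two freely moving molecules have become one, which trades translation and rotation for vibration; beside the entropy term stands +3.5 kcal/mol of zero-point energy and thermal enthalpy. For the 22,021 computed steps of whatever class in which two molecules become one, the largest with 28 non-hydrogen atoms, around a median of +18.1 kcal/mol, four in five of the corrections lie from +16.1 kcal/mol to +19.7 kcal/mol; for a step whose class is not counted, that gives: electronic reaction energy plus 18.1 kcal/mol, margin 2.0 kcal/mol. That margin comes from the classes counted, most of them cycloadditions, and does not hold for every class: many steps that join two molecules add only about 15 kcal/mol. +18.1 kcal/mol is the median correction of 137 counted steps of this one class; four in five of them lie from +16.6 kcal/mol to +19.4 kcal/mol; this step's own correction lies inside that range. The class's rule gives a further step's reaction energy in free energy as its electronic reaction energy plus 18.1 kcal/mol, give or take 1.5 kcal/mol, that range's farthest reach from its median; the two margins come from how far the corrections scatter; the error of the level itself is in neither. The coarser rule, worked on this step, gives -51.3 kcal/mol where the calculation has -52.0 kcal/mol: 0.7 kcal/mol apart, inside the coarser rule's margin of 2.0 kcal/mol. By the class's median, -69.4 kcal/mol plus 18.1 kcal/mol, the estimate for this step is -51.3 kcal/mol: a gap of 0.7 kcal/mol to the computed -52.0 kcal/mol, inside the class's margin of 1.5 kcal/mol; on this step neither rule is the closer.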